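`COC[N:9]=[N+:4]=[N-:6].C/[CH:8]=[CH:3]/[N+](=O)[O-]>>COC[N:9]1[N:4]=[N:6][C@@H:8](C)[C@@H:3]1[N+](=O)[O-]`

`CC[N:9]=[N+:4]=[N-:6].C/[CH:8]=[CH:3]/[N+](=O)[O-]>>CC[N:9]1[N:4]=[N:6][C@@H:8](C)[C@@H:3]1[N+](=O)[O-]`

The two reactions shown share their class: either one, taken from left to right as drawn, is a 1,3-dipolar cycloaddition of an azide to an alkene.

The single change between the two reactions is the group on N9: methoxymethyl in the methoxymethyl member, ethyl in the ethyl member. On the left-hand side of each reaction stand two separate molecules. One is the azide, an unbranched chain of three nitrogen atoms, N9, N4 and N6, with a formal positive charge on N4 and a formal negative charge on N6. The other is the alkene, whose double bond C3-C8 carries a nitro group on C3 and a methyl group on C8. On the right-hand side of each reaction stands one molecule with a ring of five atoms: N9, N4, N6, C8 and C3. Two bonds are new there, N9-C3 and N6-C8. N9-N4 drops to a single bond, and C3-C8 drops to a single bond. No connection between two atoms of the left-hand side is gone. N4 and N6 carry no formal charge in the ring. The varied group is bonded directly to N9, an atom whose bonds change: on the left-hand side N9 is the end of the azide chain, and on the right-hand side it is the ring nitrogen bonded to C3 and N4.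

Structures are not part of the comparison: reactants and products are those optimised at B3LYP-D3(BJ)/def2-SVP for both levels; two reaction energies within 1.0 kcal/mol of each other are too close to call; otherwise the more negative one is named as the lower; for both members the reaction energy is taken between the separate, relaxed molecules of the two sides, right-hand side less left-hand side; the four reaction energies are electronic energies, computed for the gas phase.

Taken at B3LYP-D3(BJ)/def2-SVP, the reaction energy is -30.6 kcal/mol in the methoxymethyl member's case and -29.1 kcal/mol in the ethyl member's, so that the methoxymethyl member lies 1.5 kcal/mol lower.

At ωB97M-V/def2-TZVP the methoxymethyl member shows a reaction energy of -33.1 kcal/mol, the ethyl member one of -32.7 kcal/mol: a difference of 0.4 kcal/mol, too close to call.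

On paper, the ethyl member's reaction forwards and the methoxymethyl member's backwards add up to an exchange, whose energy is the ethyl member's reaction energy less the methoxymethyl member's.

Putting ωB97M-V/def2-TZVP in place of B3LYP-D3(BJ)/def2-SVP shifts the methoxymethyl member's reaction energy by -2.5 kcal/mol and the ethyl member's by -3.6 kcal/mol; the difference was +1.5 kcal/mol and becomes +0.4 kcal/mol: a change of 1.1 kcal/mol.

From 758 reactions of this class 837 pairs were formed and counted: the median shift of a reaction energy is 2.8 kcal/mol in size, the median change of a difference 0.4 kcal/mol; eight in ten differences change by 1.0 kcal/mol or less; of 574 pairs with a lower member at B3LYP-D3(BJ)/def2-SVP, that member is still the lower at ωB97M-V/def2-TZVP in 482, the other one in 3, and the call is too close in 89; this pair was itself counted for the class.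

For a pair of the class that was not counted, the difference at ωB97M-V/def2-TZVP can be put equal to the one at B3LYP-D3(BJ)/def2-SVP, a rule that is off by 1.0 kcal/mol or less eight times out of ten; the lower member stays the lower in 482 of 574 pairs that can be ranked; for a single reaction energy the median shift is 2.8 kcal/mol: at least twice a difference's 0.4 kcal/mol; what is measured is the change of level, not the error of either level.

This pair's own difference changes by 1.1 kcal/mol between the two settings, outside the rule's 1.0 kcal/mol; and a ranking is possible at B3LYP-D3(BJ)/def2-SVP (the methoxymethyl member lower) but not at ωB97M-V/def2-TZVP.

How often such an estimate holds was counted on some computed cases of the class; for further cases it may hold less often.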